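`CC/[N:9]=[C:7](C)/[CH:3]=[C:5](/C)[O:8][C:1](C)=O`

Look at the group on N9: one molecule, `CC/[N:9]=[C:7](C)/[CH:3]=[C:5](/C)[O:8][C:1](C)=O`, carries an ethyl group there, and the other, `C[C:1](=O)[O:8]/[C:5](C)=[CH:3]\[C:7](C)=[N:9]\C1CC1`, carries a cyclopropyl group, and that is the single change between the two structures. An ethyl group is an open chain of two carbons; a cyclopropyl group is a three-membered ring. Everything else is identical. In both molecules an acetyl group sits on O8, O8 sits on C5, and the chain runs from C5 through C3 and C7 to N9.

What happens in the step? Here it is for the ethyl member: `CC/[N:9]=[C:7](C)/[CH:3]=[C:5](/C)[O:8][C:1](C)=O>>CC[N:9](/[C:7](C)=[CH:3]\[C:5](C)=[O:8])[C:1](C)=O`. You can see that the acetyl carbon C1 changes partners. N9-C1 forms and O8-C1 breaks. Along the chain, C7-C3 rises to a double bond, C5-O8 rises to a double bond, N9-C7 drops to a single bond and C3-C5 drops to a single bond. Where does the varied group sit, then? It sits on N9, an atom that gains a bond.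

That leaves you with some open questions. What does the swap on N9 do to the barrier? What do the two transition states look like? Where does each step end?

Take the barrier. For all the energies that come, the level is ωB97M-V/def2-TZVP//B3LYP-D3(BJ)/def2-SVP in the gas phase and the energies are given in electronic energy, unless something else is named; a barrier is counted from the reactant at its lowest located minimum. Now the two members: from the ethyl member to the cyclopropyl member the barrier in electronic energy above the reactant at its lowest located minimum at ωB97M-V/def2-TZVP//B3LYP-D3(BJ)/def2-SVP in the gas phase goes up by 1.7 kcal/mol, from 7.9 kcal/mol to 9.6 kcal/mol.

Next, the transition states. The group you changed stands on N9. The bond to ask about is therefore N9-C1, and then O8-C1, at the other side of the acetyl carbon. When we speak of how far a bond has come, the bond orders are of Wiberg's kind, in the IAO basis, at B3LYP-D3(BJ)/def2-SVP. How long is each of these two bonds in each member, and how far has each come? The two members are about the same in the N9-C1 distance, the O8-C1 distance, the share of its change in bond order that N9-C1 has made and the share of its change in bond order that O8-C1 has made, all at the transition state. And where on the path do the two saddle points stand? In the calculation, the transition state is early in both members.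

Where does the step end? Compare the two sides of each reaction: the reaction energy in electronic energy between the separate, relaxed molecules of the two sides at ωB97M-V/def2-TZVP//B3LYP-D3(BJ)/def2-SVP in the gas phase for the ethyl member, -9.3 kcal/mol, and that for the cyclopropyl member, -9.8 kcal/mol, are about the same.

How far does the effect on the barrier hang on the method? For the method that gave the geometries, the barrier in electronic energy above the reactant at its lowest located minimum at B3LYP-D3(BJ)/def2-SVP in the gas phase for the cyclopropyl member, 8.2 kcal/mol, is higher than that for the ethyl member, 5.4 kcal/mol.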